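Draw the two reactions side by side. The amino member is `C=[CH:3][NH:2]C.N[CH:1]=[O:5]>>C=[CH:3][O:5][C@H:1](N)[NH:2]C` and the hydroxy member is `O[CH:1]=[O:5].C=[CH:3][NH:2]C>>C=[CH:3][O:5][CH:1](O)[NH:2]C`. The enamine `C=[CH:3][NH:2]C` is common to both. Its nitrogen N2 carries a methyl group and a hydrogen, and it is bonded to the vinyl carbon C3. The other reactant is a formyl compound, `N[CH:1]=[O:5]` in one case and `[O:5]=[CH:1]O` in the other. The one thing that varies is the group on C1, an amino group or a hydroxy group. It sits directly on a reacting atom: C1 is the carbon that takes up N2, and it is also bonded to O5.

The bookkeeping can be read from the drawings. N2-C1 forms, C3-O5 forms and N2-C3 breaks, while C1-O5 drops to a single bond. The four atoms N2, C1, O5 and C3 make a ring of four at the transition state. The product has a vinyl ether oxygen, the methylamino group and the varied group all on C1.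

From the structures alone, the forecaster reasoned that an amino group would feed its lone pair strongly into the carbonyl group, and that this would make C1 a poor place for N2 to attack. It reasoned that this donation would have to be partly given up at the transition state, at a cost in energy. The hydroxy group was expected to donate much less, so that C1 should accept N2 readily and the carbonyl bond should stretch with little resistance. The forecaster also thought that the hydroxy hydrogen could lean toward N2 and steady the four-membered arrangement. It expected the hydroxy product to be the less destabilised of the two as well.

Now to the energies, with the convention stated once: unless something else is named, an energy here is an electronic energy at B3LYP-D3/TZVP in the gas phase, and a barrier is counted from the separate reactants, each as the data set optimised it on its own. The energies are the RGD1 data set's own, at B3LYP-D3/TZVP; the set assigned each saddle point to its reaction with a trained classifier and reports no path followed from any of them at a DFT level; bond orders and charges are ours, at B3LYP-D3(BJ)/def2-SVP on the data set's geometries. On the two barriers: the blind forecast that the hydroxy member would have the lower barrier holds: the barrier in electronic energy at B3LYP-D3/TZVP in the gas phase (above the separate reactants, each as the data set optimised it on its own) for the amino member, 65.3 kcal/mol, is higher than that for the hydroxy member, 56.1 kcal/mol. The calculation gives the difference plainly: the barrier in electronic energy at B3LYP-D3/TZVP in the gas phase (above the separate reactants, each as the data set optimised it on its own) of the hydroxy member lies 9.2 kcal/mol below that of the amino member. On the size of that gap: the blind forecast of 4.0 kcal/mol for the gap by which the hydroxy member would lie below the other, both barriers taken in electronic energy at B3LYP-D3/TZVP in the gas phase (above the separate reactants, each as the data set optimised it on its own), came out 5.2 kcal/mol too small.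

Next comes the picture at each saddle point, and a word on terms is needed: the bond orders are of Wiberg's kind, in the IAO basis and the charges are IAO charges, at B3LYP-D3(BJ)/def2-SVP on the data set's geometries. The varied group stands on C1. The bond to ask about next is N2-C1. In the calculation, at the transition state of the amino member, N2-C1 is further along than C3-O5, and at the transition state of the amino member, N2-C3 is less advanced than N2-C1. Turning to the other reaction, at the transition state of the hydroxy member, C3-O5 is less advanced than N2-C1, and at the transition state of the hydroxy member, N2-C1 is further along than N2-C3. The charge on the substituted carbon is where the calculation separates the pair: the charge on C1 at the transition state of the hydroxy member, 0.38 e, is more positive than that at the transition state of the amino member, 0.29 e. For the remaining descriptors, the two members are about the same in the mean share of their change in bond order that the three forming and breaking bonds have made, the charge on O5, the charge on C3, the charge on N2 and the synchronicity, all at the transition state. What remains is the product side, where the calculation finds that the reaction energy in electronic energy at B3LYP-D3/TZVP in the gas phase (between the molecules of the two sides, each as the data set optimised it on its own) for the amino member, 10.8 kcal/mol, is higher than that for the hydroxy member, 3.9 kcal/mol.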